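`C[N:8]=[N+:1]=[N-:7].C[C:4]([N+](=O)[O-])=[CH2:5]`

Two bonds have to be made in this step: N8-C4 forms and N7-C5 forms. No bond of the drawn structures is broken outright. The reactants are the azide `C[N:8]=[N+:1]=[N-:7]` and the nitroalkene `C[C:4]([N+](=O)[O-])=[CH2:5]`. In the azide, N8 bears the methyl group and N7 is the terminal nitrogen, with N1 between them. In the alkene, C4 bears both a methyl group and the nitro group, while C5 is the methylene end. C4-C5 and N8-N1 each drop to a single bond in the product `C[N:8]1[N:1]=[N:7][CH2:5][C@:4]1(C)[N+](=O)[O-]`, a ring of five atoms as drawn, in which C4 has four different neighbours. At the saddle point the reacting atoms N8, N1, N7, C5 and C4 form a ring of five atoms.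

What remains open is a matter of numbers. How high is the barrier for closing these two bonds? What does each of the other levels give on the same set of optimised structures? By how much does each differ from the geometry's own level?

For the energies of this discussion, the level is B3LYP-D3(BJ)/def2-SVP in the gas phase and the energies are given in electronic energy, unless something else is named; a barrier is counted from the separated molecules. The geometry's own level yields a barrier of 10.3 kcal/mol in electronic energy above the separated molecules at B3LYP-D3(BJ)/def2-SVP in the gas phase. The single points come next, one level at a time. Among them stands a barrier of 17.1 kcal/mol in electronic energy above the separated molecules at B3LYP/6-31G(d)//B3LYP-D3(BJ)/def2-SVP in the gas phase. With the dispersion term included, the calculation finds a barrier of 9.5 kcal/mol in electronic energy above the separated molecules at B3LYP-D3(BJ)/6-31G(d)//B3LYP-D3(BJ)/def2-SVP in the gas phase. The next entry is a barrier of 14.9 kcal/mol in electronic energy above the separated molecules at B3LYP-D3(BJ)/def2-TZVP//B3LYP-D3(BJ)/def2-SVP in the gas phase. Turning to the other functional, one obtains a barrier of 9.6 kcal/mol in electronic energy above the separated molecules at PBE0-D3(BJ)/def2-SVP//B3LYP-D3(BJ)/def2-SVP in the gas phase. The series of barriers closes with a barrier of 13.5 kcal/mol in electronic energy above the separated molecules at PBE0-D3(BJ)/def2-TZVP//B3LYP-D3(BJ)/def2-SVP in the gas phase.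

The reaction energies are a separate matter. The optimisation level has a reaction energy in electronic energy between the separate, relaxed molecules of the two sides at B3LYP-D3(BJ)/def2-SVP in the gas phase that comes to -29.8 kcal/mol. The single points include a reaction energy in electronic energy between the separate, relaxed molecules of the two sides at B3LYP/6-31G(d)//B3LYP-D3(BJ)/def2-SVP in the gas phase that comes to -23.4 kcal/mol. Beside it stands a reaction energy in electronic energy between the separate, relaxed molecules of the two sides at B3LYP-D3(BJ)/6-31G(d)//B3LYP-D3(BJ)/def2-SVP in the gas phase that comes to -30.3 kcal/mol. Then comes a reaction energy in electronic energy between the separate, relaxed molecules of the two sides at B3LYP-D3(BJ)/def2-TZVP//B3LYP-D3(BJ)/def2-SVP in the gas phase that comes to -22.7 kcal/mol. The remaining two entries are a reaction energy in electronic energy between the separate, relaxed molecules of the two sides at PBE0-D3(BJ)/def2-SVP//B3LYP-D3(BJ)/def2-SVP in the gas phase that comes to -37.4 kcal/mol and a reaction energy in electronic energy between the separate, relaxed molecules of the two sides at PBE0-D3(BJ)/def2-TZVP//B3LYP-D3(BJ)/def2-SVP in the gas phase that comes to -31.9 kcal/mol.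

The shifts of the barrier against the geometry's own level are taken in the same sequence of levels. In electronic energy in the gas phase, the change from B3LYP-D3(BJ)/def2-SVP to B3LYP/6-31G(d)//B3LYP-D3(BJ)/def2-SVP raises the barrier, counted from the separated molecules, by 6.8 kcal/mol. In electronic energy in the gas phase, the change from B3LYP-D3(BJ)/def2-SVP to B3LYP-D3(BJ)/6-31G(d)//B3LYP-D3(BJ)/def2-SVP moves the barrier, counted from the separated molecules, by 0.8 kcal/mol, which counts as about the same. In electronic energy in the gas phase, the change from B3LYP-D3(BJ)/def2-SVP to B3LYP-D3(BJ)/def2-TZVP//B3LYP-D3(BJ)/def2-SVP raises the barrier, counted from the separated molecules, by 4.6 kcal/mol. In electronic energy in the gas phase, the change from B3LYP-D3(BJ)/def2-SVP to PBE0-D3(BJ)/def2-SVP//B3LYP-D3(BJ)/def2-SVP moves the barrier, counted from the separated molecules, by 0.6 kcal/mol, which counts as about the same. In electronic energy in the gas phase, the change from B3LYP-D3(BJ)/def2-SVP to PBE0-D3(BJ)/def2-TZVP//B3LYP-D3(BJ)/def2-SVP raises the barrier, counted from the separated molecules, by 3.3 kcal/mol.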